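Look at the reactant with me, `CC([N:3]=[O:9])[CH:7]([OH:8])[O:1]C`, and read what sits where. C7 carries two oxygens: the hydroxyl oxygen O8 with its hydrogen H8, and the methoxy oxygen O1. The neighbouring carbon bears a methyl group and the nitroso group, N3 doubly bonded to O9. Now look at the product, `CC([N:3]([OH:9])[O:1]C)[CH:7]=[O:8]`. What has to happen? C7-O1 breaks and O1-N3 forms, so the methoxy group moves from carbon to nitrogen. O8-H8 breaks and O9-H8 forms, so the hydrogen moves from one oxygen to the other. N3-O9 drops to a single bond, and C7-O8 rises to a double bond. C7 ends as an aldehyde carbon. The reacting atoms form a ring of six atoms at the transition state.

What would you expect with nothing but these drawings? The forecaster reasoned that the lone pairs on O8 would push the methoxy group off C7 and toward the nitroso nitrogen. It reasoned that the attachment of O1 to N3 would place negative charge on O9, and that O9 would only then be basic enough to take H8. The forecaster therefore expected the heavy atoms to move in a first stage and the proton to move in a second stage, over one saddle point. The forecaster thought that carrying an alkoxy group across between carbon and nitrogen would be geometrically costly, and that the nitroso double bond would have to be given up as well. The forecaster judged that the new carbonyl group and the hydroxylamine would partly pay this back, so it expected a transition state about midway along the path.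

Now walk the path. Two conventions before any number. For the energies, what follows is electronic energy at B3LYP-D3(BJ)/def2-SVP in the gas phase wherever nothing else is named, with each barrier counted from the minimum at the reactant end of the path. For the bonds, bond orders are Wiberg bond orders in the IAO basis.

Where is the top, and where do the four changing bonds stand there? Watch the hydrogen between its two oxygens, and the methoxy oxygen between carbon and nitrogen: 51% into the stretch of the path in which the bonds change, the electronic energy at B3LYP-D3(BJ)/def2-SVP in the gas phase stands at 43.2 kcal/mol above the minimum at the reactant end of the path; O1-N3 is 1.94 Å long (bond order 0.46), O9-H8 is 1.20 Å long (0.47), O8-H8 is 1.27 Å long (0.39), C7-O1 is 1.93 Å long (0.39). On the location of that summit, the blind forecast that the transition state would be central holds: judged by how far the bond changes have come, the transition state is central.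

How high is the summit? The calculation gives a 43.2 kcal/mol barrier in electronic energy above the minimum at the reactant end of the path at B3LYP-D3(BJ)/def2-SVP in the gas phase. With the second functional on the same geometries it gives a 50.4 kcal/mol barrier in electronic energy above the minimum at the reactant end of the path at ωB97M-V/def2-TZVP//B3LYP-D3(BJ)/def2-SVP in the gas phase. As for the height, the blind forecast of 38.0 kcal/mol for the barrier in electronic energy above the minimum at the reactant end of the path at B3LYP-D3(BJ)/def2-SVP in the gas phase came out 5.2 kcal/mol too low.

Do the bonds take turns? Start with the hydrogen, which you can ask about directly: along the path O9-H8 and O8-H8 change together. On the sequence of methoxy transfer and proton transfer, the blind forecast that O1-N3 would change before O9-H8 along the path stays open: the calculation does not settle it. On the overall form of the path, the forecast that the path would run in two stages does not hold: the path runs in one stage.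

Now go on to the product end and look at the same four distances once again, asking where H8 sits and which atom holds O1: 99% into the stretch of the path in which the bonds change, the electronic energy at B3LYP-D3(BJ)/def2-SVP in the gas phase stands at 24.5 kcal/mol above the minimum at the reactant end of the path; O1-N3 is 1.53 Å long (bond order 0.86), O9-H8 is 0.98 Å long (0.78), O8-H8 is 1.82 Å long (0.08), C7-O1 is 2.27 Å long (0.07).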